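Which groups sit on the reacting atoms? In `O[C@@H:9]1CN=C[O:2][CH2:4]1>>O[CH2:9]C/N=C\[O+:2]=[CH-:4]`, C9 of the reactant bears a hydroxyl group, one hydrogen and a ring methylene group. Its neighbour C4 bears two hydrogens, H4 among them, and the ring oxygen O2.

Steps of two public data sets, computed anew, with the same pattern of forming, breaking and order-changing bonds between the same elements make up its class.

What kind of molecule is the reactant? It is a six-membered ring of one oxygen, one nitrogen and four carbons. The carbon between the oxygen and the nitrogen carries one hydrogen and a double bond to the nitrogen, and a methylene group joins the nitrogen to the hydroxyl-bearing carbon.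

Which bonds change? Two bonds break and one forms. C9-C4 breaks, and the ring opens. C4-H4 breaks and C9-H4 forms, so H4 passes from C4 to C9 in the same step. C4-O2 rises to a double bond.

Which parts of the molecule keep their bonds as drawn? The hydroxyl group, the ring methylene group, the nitrogen and the carbon double-bonded to it all do.

What does the saddle point contain? At the saddle point C4, C9 and H4 form a three-membered ring, and C4-O2 lies outside that ring.

What is new in the product? It is an open chain. C9 now bears two hydrogens beside its hydroxyl group and forms a chain end. C4 now bears a single hydrogen and a formal negative charge, and it is double-bonded to O2, which bears a formal positive charge.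

Counted from the minimum at the reactant end of the path: electronic energies, gas phase, geometries from B3LYP-D3(BJ)/def2-SVP throughout. At M06-2X/def2-TZVP this step's barrier is 93.8 kcal/mol, at ωB97M-V/def2-TZVP 93.5 kcal/mol: a move by -0.3 kcal/mol. Eight of ten of the 223 steps of its class computed alike show a move between -2.2 kcal/mol and -0.2 kcal/mol, with a median of -0.8 kcal/mol: this step lies inside that span. In eight of ten or more of these steps the class's median, added to the barrier at M06-2X/def2-TZVP, gave the barrier at ωB97M-V/def2-TZVP to within 1.4 kcal/mol: on a next step of the class computed alike allow for that much. This step's own sum, 93.0 kcal/mol, misses its barrier at ωB97M-V/def2-TZVP by 0.5 kcal/mol: within the allowance; taken as it is, the barrier at M06-2X/def2-TZVP misses that at ωB97M-V/def2-TZVP by 0.3 kcal/mol; this step is itself among the 223 steps counted.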